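How far along its path does the saddle point of the step `C=CC[N+:1](=[CH2:7])[O-:6].N#C[C:3]#[C:4]C#N>>C=CC[N:1]1[CH2:7][C:3](C#N)=[C:4](C#N)[O:6]1` lie, and where does that place stand among the steps of its class?

Two bonds have to be made, C7-C3 and O6-C4. As drawn, C7-N1 drops to a single bond and C3-C4 drops to a double bond. Each bond drawn between reacting atoms on the left stays drawn on the right.

As drawn, from left to right, this step is a 1,3-dipolar cycloaddition of a nitrone to an alkyne.

The nitrone `C=CC[N+:1](=[CH2:7])[O-:6]` holds three of the reacting atoms in a row: O6, N1 and C7. N1 stands in the middle, joined to O6 by a single bond and to C7 by a double bond. N1 carries the formal positive charge and O6 the formal negative charge. O6 is terminal, with N1 as its one neighbour. C7 is a methylene end, bearing two hydrogens beside its bond to N1. The third substituent on N1 is an allyl group, attached through its methylene carbon. The carbon-carbon double bond of that group stands beyond this methylene carbon and is drawn alike on both sides of the reaction.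

The alkyne `N#C[C:3]#[C:4]C#N` brings the other two reacting atoms, C3 and C4, joined by the triple bond. Each of them bears one cyano group, attached through the cyano carbon, and neither bears a hydrogen. The two ends are alike as drawn, and the labels alone tell them apart.

The new bonds join the ends of the two molecules: C7 meets C3, and O6 meets C4. In the product `C=CC[N:1]1[CH2:7][C:3](C#N)=[C:4](C#N)[O:6]1`, N1 is joined to C7, C7 to C3, C3 to C4, C4 to O6 and O6 back to N1, so the drawn ring has five members. N1-O6 is drawn single on both sides. N1 keeps its allyl group and now stands without a formal charge, as does O6. C7 is a ring methylene between N1 and C3. The two cyano groups stand on the neighbouring ring carbons C3 and C4, which share the one double bond of the ring.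

At the saddle point the reacting atoms N1, C7, C3, C4 and O6 form a ring of five atoms.

Energies are electronic, at B3LYP-D3(BJ)/def2-SVP in the gas phase, counted from the complex of the two partners; how far a bond has come means the share made of its change in Wiberg bond order between the path's two ends.

The step has a barrier of 8.9 kcal/mol and a reaction energy of -41.0 kcal/mol.

The saddle point in numbers: C7-C3 2.24 Å (bond order 0.30) and O6-C4 2.02 Å (bond order 0.34).

The 223 steps of its class, computed alike, have a median of 31% for how far the two forming bonds have come at the saddle point, and eight of ten lie between 28% and 33%; here it is 29% on the mean: this step lies at the lower edge of that span, within a point of its end.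

Cut in two at their median reaction energy, -43.3 kcal/mol, these steps part so: the more downhill half has its saddle points at a median of 29%, the other half at 32%: in this class the bonds have come less far at the saddle points of the more downhill steps; this step is of the less downhill half.

Beside two other classes computed alike, from the most downhill on, each with its median reaction energy and the median of how far the bonds have come at its saddle points: this step's class, 223 steps: -43.3 kcal/mol, 31%; a Wolff rearrangement, 90 steps: -23.2 kcal/mol, 40%; a loss of carbon dioxide from a 1,3,4-oxathiazol-2-one to a nitrile sulfide, 44 steps: +8.6 kcal/mol, 62%.

Within 3 points of the median of this step's class: there lie eight of ten or more of its steps, and so much a next step of the class has to allow for; less far the more downhill that next step is. At the more reliable ωB97M-V/def2-TZVP the median reaction energy for the Wolff rearrangement would be about -33 kcal/mol in place of -23.2 kcal/mol. At ωB97M-V/def2-TZVP the median reaction energy for the loss of carbon dioxide from a 1,3,4-oxathiazol-2-one to a nitrile sulfide would be about +18 kcal/mol in place of +8.6 kcal/mol.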